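As drawn, the diazo compound `COC(=O)[C:9](C#N)=[N+:4]=[N-:6]` carries a methyl ester group and a cyano group on C9, the carbon end of its three-atom unit C9, N4 and N6. Its partner `O=[N+]([O-])[CH:5]=[CH2:1]` bears a nitro group on C5 and nothing but hydrogen on the methylene end C1. In the product `COC(=O)[C@:9]1(C#N)[N:4]=[N:6][C@@H:5]([N+](=O)[O-])[CH2:1]1` C9-C1 forms and N6-C5 forms, so a ring of five atoms closes, with the quaternary C9 and the nitro-bearing C5 as the neighbours of C1.

From these structures the forecaster reasoned that the ester and cyano groups would spread the negative charge of the diazo carbon and make it a weaker nucleophile than in a simple diazoalkane. The alkene was thought to be electron-poor as well, so the saddle point should draw scant help from charge transfer. The forecaster expected the barrier to stand above that of an ordinary diazo cycloaddition, and it reasoned that the nitro group would still activate the alkene. For the reaction energy the forecaster argued that trading two pi bonds for two sigma bonds should release energy, and it thought that the given-up delocalisation of the diazo compound and the quaternary carbon would take some of that back.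

A convention comes before any value: energies are given in electronic energy at ωB97M-V/def2-TZVP//B3LYP-D3(BJ)/def2-SVP in the gas phase, unless something else is named, and a barrier is counted from the separated molecules. For this saddle point, with the ester carbonyl group s-trans to the C9-N4 double bond, the calculation finds a barrier in electronic energy above the separated molecules at ωB97M-V/def2-TZVP//B3LYP-D3(BJ)/def2-SVP in the gas phase that comes to 19.0 kcal/mol. On the height of the step, the blind forecast of 19.0 kcal/mol for the barrier in electronic energy above the separated molecules at ωB97M-V/def2-TZVP//B3LYP-D3(BJ)/def2-SVP in the gas phase is exactly the calculated value and counts as a hit. The blind forecast of -27.0 kcal/mol for the reaction energy in electronic energy between the separate, relaxed molecules of the two sides at ωB97M-V/def2-TZVP//B3LYP-D3(BJ)/def2-SVP in the gas phase lies 1.1 kcal/mol under the calculated value and counts as a hit.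

The same saddle point can be quoted in other kinds of energy. With the vibrational ground level included, going from electronic energy to electronic energy with zero-point energy at B3LYP-D3(BJ)/def2-SVP in the gas phase moves the barrier, counted from the separated molecules, by 1.0 kcal/mol, which counts as about the same. The enthalpy of activation is the difference in enthalpy between the saddle point and the starting molecules, thermal terms included. For it, going from electronic energy to enthalpy at B3LYP-D3(BJ)/def2-SVP in the gas phase moves the barrier, counted from the separated molecules, by 0.5 kcal/mol, which counts as about the same. Going from electronic energy to free energy (harmonic, 1 atm) at B3LYP-D3(BJ)/def2-SVP in the gas phase raises the barrier, counted from the separated molecules, by 13.6 kcal/mol. Once the low modes are treated after Grimme, going from electronic energy to free energy (low modes after Grimme, 1 atm) at B3LYP-D3(BJ)/def2-SVP in the gas phase raises the barrier, counted from the separated molecules, by 14.6 kcal/mol. Changing the standard state as well leaves a barrier in free energy (low modes after Grimme, 1 M) above the separated molecules at ωB97M-V/def2-TZVP//B3LYP-D3(BJ)/def2-SVP in the gas phase that comes to 31.7 kcal/mol.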